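`F/[CH:9]=[CH:2]/[CH:8]=[CH2:7].O=C/[CH:5]=[CH:1]/c1ccco1`

One group differs, and I fix on it. The group on C1 is 2-furyl in `O=C/[CH:5]=[CH:1]/c1ccco1` and trifluoromethyl in `O=C/[CH:5]=[CH:1]/C(F)(F)F`. The rest stays put: the formyl group on C5, and the diene `[CH2:7]=[CH:8]/[CH:2]=[CH:9]/F` with its fluorine on C9.

Where does the changed group stand? I read the reaction off the structures. C7-C1 forms, and C9-C5 forms. C1-C5, C7-C8 and C2-C9 drop to single bonds, and C8-C2 rises to a double bond. The product ring has six atoms, with C1 in it. The group therefore stands on an atom that gains a bond, and C5, the neighbour of C1, gains the other one.

I have two questions. How high is each barrier? And which new bond shows the change at the transition state, C7-C1 or C9-C5?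

I settle the terms for the energies: energies are given in electronic energy at ωB97M-V/def2-TZVP//B3LYP-D3(BJ)/def2-SVP in the gas phase, unless something else is named, and a barrier is counted from the separated molecules. In the calculation, from the trifluoromethyl member to the 2-furyl member the barrier in electronic energy above the separated molecules at ωB97M-V/def2-TZVP//B3LYP-D3(BJ)/def2-SVP in the gas phase goes up by 4.8 kcal/mol, from 13.8 kcal/mol to 18.6 kcal/mol.

Now I look at each transition state. In the 2-furyl member the reacting atoms form a ring of six, exo, with the formyl group s-cis to C1-C5. In the trifluoromethyl member they form a ring of six, exo, with the formyl group s-cis to C1-C5.

I take the bonds one at a time. By bond order is meant the Wiberg bond order in the IAO basis, at B3LYP-D3(BJ)/def2-SVP. I start at C1, the atom that carries the group, with C7-C1. The two members are about the same in the mean share of their change in bond order that the two forming bonds have made and the share of its change in bond order that C7-C1 has made, all at the transition state.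

Next comes C9-C5, one atom along from the group. The share of its change in bond order that C9-C5 has made at the transition state of the 2-furyl member, 32%, is larger than that at the transition state of the trifluoromethyl member, 21%. Inside the trifluoromethyl transition state, how do the two new bonds stand against each other? At the transition state of the trifluoromethyl member, C9-C5 is less advanced than C7-C1.

How evenly do the bonds change in each member? The synchronicity at the transition state of the trifluoromethyl member, 0.66, is smaller than that at the transition state of the 2-furyl member, 0.86. And where on the path do these structures lie? The transition state is early in both members.

Now the end of the step, the closed ring. The calculation has the reaction energy in electronic energy between the separate, relaxed molecules of the two sides at ωB97M-V/def2-TZVP//B3LYP-D3(BJ)/def2-SVP in the gas phase for the trifluoromethyl member, -48.5 kcal/mol, is lower than that for the 2-furyl member, -40.0 kcal/mol.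

I come back to the one bond where the members part. Does the barrier go along with the share of its change that C9-C5 has made at the transition state?

In this pair the lower barrier in electronic energy above the separated molecules at ωB97M-V/def2-TZVP//B3LYP-D3(BJ)/def2-SVP in the gas phase goes with the smaller share of its change in bond order that C9-C5 has made at the transition state.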